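Which bonds have to be made and broken in the step `COC(=O)c1ccc([N+:9]([CH-:1][CH:6]=[CH2:2])=[CH2:4])cc1>>COC(=O)c1ccc([N:9]2[CH:1]=[CH:6][CH2:2][CH2:4]2)cc1`, and where does its barrier stand between two kinds of calculation and among the steps of its class?

As drawn, from left to right, this step is a 1,5-electrocyclisation of a C-vinyl azomethine ylide.

One bond has to be made, C4-C2, and as drawn none is broken; three bonds change their order. N9-C4 drops to a single bond, C6-C2 drops to a single bond, and C1-C6 rises to a double bond. The reacting atoms of the reactant form an open chain that carries two formal charges. N9 bears the positive charge and three substituents: the aromatic ring, the methylene end C4, held by the double bond N9-C4, and C1. C1 bears the negative charge and one hydrogen, and is joined by a single bond to C6. C6 bears one hydrogen and is doubly bonded to C2, the terminal methylene end of the vinyl group. The two carbons that have to meet, C4 and C2, each carry two hydrogens, and they stand at the two termini of a chain of five atoms: C4, N9, C1, C6, C2. The aromatic ring on N9 is a benzene ring with a methyl ester group in the para position; it lies outside these five atoms, and its bonds stay as drawn. No hydrogen changes its atom in this step.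

The product carries no formal charges. New in it is a five-membered ring closed by C4-C2, with C1-C6 as its one double bond; N9 is now a neutral ring nitrogen bearing the aromatic ring, and C4 and C2 are ring methylene groups, each with a new carbon neighbour.

Counted from the reactant at its lowest located minimum: electronic energies, gas phase, geometries from B3LYP-D3(BJ)/def2-SVP throughout. The barrier of this step: 8.5 kcal/mol at B3LYP-D3(BJ)/def2-SVP; 7.1 kcal/mol at ωB97M-V/def2-TZVP; the move, -1.4 kcal/mol. Of its class 49 steps are computed alike: for them that move has a median of -1.6 kcal/mol, and eight of ten lie between -1.9 kcal/mol and -0.7 kcal/mol: this step lies inside that span. For a next step of this class computed alike: add the class's median to the barrier at B3LYP-D3(BJ)/def2-SVP and allow for 0.9 kcal/mol: in eight of ten or more of these steps the sum lay that near the barrier at ωB97M-V/def2-TZVP. For this step the sum is 6.9 kcal/mol and the barrier at ωB97M-V/def2-TZVP 7.1 kcal/mol: 0.2 kcal/mol apart, within the allowance; without the median added the miss is 1.4 kcal/mol; this step is itself among the 49 steps counted.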